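`C[C:6](=O)[O:5]/[CH:4]=[N:2]/c1ccc(C(F)(F)F)cc1`

N2-C6 and O5-C6 are the bonds to be made and broken in `C[C:6](=O)[O:5]/[CH:4]=[N:2]/c1ccc(C(F)(F)F)cc1>>C[C:6](=O)[N:2](c1ccc(C(F)(F)F)cc1)[CH:4]=[O:5]`.

As drawn, from left to right, this step is a Mumm rearrangement.

What is the molecule on the left? Its centre is C4, a carbon that carries one hydrogen, stands in a double bond to N2 and holds a single bond to O5. O5 links C4 to C6, the carbonyl carbon of an acetyl group, and C6 also bears a methyl group and a doubly bonded oxygen. That carbonyl oxygen is a separate atom and carries no label. N2 carries a benzene ring, and the trifluoromethyl group stands para to N2 on that ring.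

What is the molecule on the right? It is an imide and an isomer of the molecule on the left, and neither side carries a formal charge. N2 is a nitrogen with three single bonds: to the benzene ring, to C6 of the acetyl group and to C4. C4 is a formyl carbon, with its one hydrogen and a double bond to O5.

What changes between the two sides? The acetyl group passes from O5 to N2: N2-C6 forms and O5-C6 breaks. C4-O5 rises to a double bond, and C4-N2 drops to a single bond. The oxygen of the formyl group on the right is O5, the atom that links C4 to C6 on the left.

One set of geometries, optimised at B3LYP-D3(BJ)/def2-SVP, serves both levels; a reaction energy is the difference between the reactant and the product, each at its lowest located minimum; the energies are electronic, in the gas phase.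

From B3LYP-D3(BJ)/def2-SVP to ωB97M-V/def2-TZVP this step's reaction energy goes from -12.4 kcal/mol to -10.7 kcal/mol: the reaction energy shifts by +1.7 kcal/mol.

Among the 147 steps counted for this class, the median shift is +2.3 kcal/mol and eight of ten fall between +1.5 kcal/mol and +3.1 kcal/mol; this step is among those counted and lies inside that span.

As to a further step of the class, add 2.3 kcal/mol to its reaction energy at B3LYP-D3(BJ)/def2-SVP to estimate the one at ωB97M-V/def2-TZVP, give or take 0.8 kcal/mol, that span's farthest reach from its median; that margin is on the change of level alone.

This step by the rule: -12.4 kcal/mol plus 2.3 kcal/mol comes to -10.1 kcal/mol; the calculation at ωB97M-V/def2-TZVP has -10.7 kcal/mol; the two values lie 0.6 kcal/mol apart, inside the margin.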